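At what point of its path does the saddle point of this step lie, and how does that go with the reaction energy, within its class and from class to class?

At the reactant end of the path, before any bond has started to change, stand the two molecules of the reaction as drawn: `c1ccc([C:2]#[N+:5][CH2-:4])cc1.C1COC([C:6]#[CH:9])O1>>c1ccc([C:2]2=[N:5][CH2:4][C:6](C3OCCO3)=[CH:9]2)cc1`. As drawn, from left to right, this step is a 1,3-dipolar cycloaddition of a nitrile ylide to an alkyne.

The ylide, `[CH2-:4][N+:5]#[C:2]c1ccccc1`, has a chain of three reacting atoms, C2, N5 and C4. C2 carries a phenyl ring and is drawn with a triple bond to N5, which bears the formal positive charge. C4 is a methylene end with two hydrogens. It is drawn with a single bond to N5 and bears the formal negative charge.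

The alkyne, `[CH:9]#[C:6]C1OCCO1`, has its triple bond between C6 and C9. C9 is the terminal carbon and carries one hydrogen. C6 carries a dioxolane ring, attached through the ring carbon that stands between the two oxygen atoms. That ring carbon has a hydrogen of its own. Neither oxygen is bonded directly to C6.

The labels give the pairing. C2, the carbon with the phenyl ring, meets C9, the carbon with the hydrogen. C4, the methylene end, meets C6, the carbon with the dioxolane ring. Two bonds form, C2-C9 and C4-C6, each joining a carbon of the ylide to a carbon of the alkyne, and none breaks. C9-C6 drops to a double bond.

The product, `[CH:9]1=[C:6](C2OCCO2)[CH2:4][N:5]=[C:2]1c1ccccc1`, is one five-membered ring with a single nitrogen atom in it, and it bears no formal charges as drawn. Read round the ring, its atoms run C2, N5, C4, C6, C9 and back to C2. C2 keeps the phenyl ring and is drawn with a double bond to N5. C4 is a ring methylene between N5 and C6, with its two hydrogens. C6 keeps the dioxolane ring, and C9 keeps its hydrogen.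

How far a bond has come means the share that it has made of its change in Wiberg bond order between the path's two ends; energies are electronic, at B3LYP-D3(BJ)/def2-SVP, in the gas phase, counted from the complex of the two partners. This step's barrier is 10.9 kcal/mol and its reaction energy -89.1 kcal/mol. At the saddle point C2-C9 measures 2.46 Å (bond order 0.21) and C4-C6 measures 2.52 Å (bond order 0.18). At the saddle point the two forming bonds have come 18% of their way on the mean; its class, 69 steps computed alike, has a median of 17%, with eight of ten from 15% to 20%: this step lies inside that span. These steps split at their median reaction energy, -89.7 kcal/mol: the more downhill half has its saddle points at a median of 16%, the other half at 19%: in this class the bonds have come less far at the saddle points of the more downhill steps; this step is of the less downhill half. Three classes computed alike, in the order of their median reaction energies, each with that median and with the median of how far the bonds have come at its saddle points: this step's class, 69 steps: -89.7 kcal/mol, 17%; an uncatalysed four-centre hydrosilylation of carbon dioxide, 39 steps: -12.1 kcal/mol, 49%; a Chugaev elimination, 110 steps: +5.0 kcal/mol, 46%. On a next step of this step's class allow for 3 points to either side of the class's median: eight of ten or more of its steps lie within that; less far the more downhill that next step is.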